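Which bonds change in this step, and what should I allow for when I read its barrier?

Look at the drawing, and at what sits on the reacting atoms: `Cc1cc(F)c[n:4]c1.Clc1ccc([C:1](=[O:6])[O:3][OH:9])cc1>>Cc1cc(F)c[n+:4]([O-:9])c1.Clc1ccc([C:1]([OH:6])=[O:3])cc1`. The step drawn here, read from left to right, is an oxidation of a pyridine at nitrogen to its N-oxide by a peracid.

The pyridine is a ring of six atoms, five carbons and one nitrogen. N4 is that nitrogen: it carries two ring carbons, each bearing a hydrogen, and no further group. One of these two neighbours is joined to the ring carbon with the fluorine, and the other to the ring carbon with the methyl group. In the peracid, C1 stands on a benzene ring with a chlorine at the opposite position. C1 carries O6 by a double bond and O3 by a single bond; O3 is joined to O9, and O9 carries H9.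

Two bonds form in this step, N4-O9 and H9-O6, and two break, O9-O3 and O9-H9. Within the acid group, C1-O6 drops to a single bond and O3-C1 rises to a double bond. What is new in the pyridine product is the oxygen on nitrogen: N4 carries a positive formal charge and O9, bound to N4 alone, a negative one. What is new in the other product is a carboxylic acid group at C1, in which O3 is the carbonyl oxygen and O6 the hydroxyl oxygen.

Barriers from the separated molecules, in electronic energy, in the gas phase, on geometries optimised at B3LYP-D3(BJ)/def2-SVP. The barrier of this step: 11.3 kcal/mol at B3LYP-D3(BJ)/def2-SVP; 12.8 kcal/mol at B3LYP-D3(BJ)/def2-TZVP; the move, +1.5 kcal/mol. In its class the 58 steps computed alike have a median move of +1.5 kcal/mol; eight of ten of those steps lie between +1.1 kcal/mol and +3.0 kcal/mol: this step lies inside that span. Add the class's median to a barrier at B3LYP-D3(BJ)/def2-SVP: in eight of ten or more of these steps the sum lay within 1.5 kcal/mol of the barrier at B3LYP-D3(BJ)/def2-TZVP; on a next step of the class allow for as much. The bare distance between this step's two barriers is 1.5 kcal/mol; counting the median in, the sum is 12.8 kcal/mol, the distance 0.0 kcal/mol: within the allowance. This step does not belong to the 58 steps counted.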